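What changes bond by bond when this ring gives up its sulfur dioxide, and what margin do I keep on a further step of the same class?

Begin with the groups at the reacting atoms in the drawing, `O=[S:6]1(=O)[CH2:10][CH:3]=[CH:7][CH:2]=[C:5](c2ccccn2)[CH2:8]1>>O=[S:6]=O.c1ccc([C:5](/[CH:2]=[CH:7]\[CH:3]=[CH2:10])=[CH2:8])nc1`: S6 bears two oxygens by double bonds, and its two ring neighbours, C10 and C8, are methylene carbons.

The step drawn here, read from left to right, is a cheletropic loss of sulfur dioxide from a 2,7-dihydrothiepine 1,1-dioxide to a hexa-1,3,5-triene whose middle double bond is cis along the chain.

The molecule on the left is a seven-membered ring of six carbons and one sulfur. Going round from sulfur, C10 joins C3, C3 is double-bonded to C7, C7 joins C2, C2 is double-bonded to C5, and C5 joins C8. C5 carries a pyridine ring, bonded through the ring carbon next to the pyridine nitrogen, and C3, C7 and C2 each carry one hydrogen.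

Two molecules stand on the right. One is free sulfur dioxide, `O=[S:6]=O`, in which S6 has its two oxygens and no carbon. The other is the open chain `[CH2:10]=[CH:3]/[CH:7]=[CH:2]\[C:5](=[CH2:8])c1ccccn1`, six carbons long, with C10 and C8 as its methylene ends and the pyridine ring on C5.

The C10-S6 bond breaks, and the C8-S6 bond breaks. C10-C3 rises to a double bond, C7-C2 rises to a double bond, and C5-C8 rises to a double bond. C3-C7 drops to a single bond, and C2-C5 drops to a single bond. The right side has no bond between atoms that were unbonded on the left.

A reaction energy is the difference between the separate, relaxed molecules of the two sides; the comparison is of electronic energies in the gas phase; the geometries come from B3LYP-D3(BJ)/def2-SVP and stay the same at both levels.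

From B3LYP-D3(BJ)/def2-SVP to B3LYP-D3(BJ)/def2-TZVP this step's reaction energy goes from 19.1 kcal/mol to 21.3 kcal/mol: a shift of +2.2 kcal/mol.

For this class (137 counted steps), the median shift is +3.2 kcal/mol, with eight of ten between +1.7 kcal/mol and +3.9 kcal/mol; this step is among those counted and lies inside that span.

With a further step of this class in hand, the reaction energy at B3LYP-D3(BJ)/def2-TZVP is estimated as the one at B3LYP-D3(BJ)/def2-SVP plus 3.2 kcal/mol, usually to within 1.5 kcal/mol (how far that span reaches from its median); that margin is on the change of level alone.

This step by the rule: 19.1 kcal/mol plus 3.2 kcal/mol comes to 22.3 kcal/mol; the value computed at B3LYP-D3(BJ)/def2-TZVP is 21.3 kcal/mol, a gap of 1.0 kcal/mol, inside the margin.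

How often such an estimate holds was counted on some computed cases of the class; for further cases it may hold less often.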